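On the left of `COC[N:8]=[N+:5]=[N-:6].C[C:9](C1OCCO1)=[CH2:1]>>COC[N:8]1[N:5]=[N:6][C@:9](C)(C2OCCO2)[CH2:1]1`, N8 of the azide carries a methoxymethyl group, and N6 stands at the open end of the chain of three nitrogens. The alkene has a methylene end at C1. Its other end, C9, carries a methyl group and a ring of five atoms with two oxygens in it, joined through the carbon between those oxygens.

As drawn, from left to right, this step is a 1,3-dipolar cycloaddition of an azide to an alkene. Two bonds form, N8-C1 and N6-C9, and a ring closes through N8, N5, N6, C9 and C1. C1-C9 drops to a single bond, and N8-N5 drops to a single bond as well.

How high is the climb to the saddle point of this step? One saddle point can be quoted as several numbers, all correct, and the question splits in two: which kind of energy, and counted from where?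

What follows is electronic energy at ωB97M-V/def2-TZVP on geometries from B3LYP-D3(BJ)/def2-SVP in the gas phase, with each barrier counted from the separated molecules, wherever nothing else is named. On that footing the step has an 18.6 kcal/mol barrier at ωB97M-V/def2-TZVP//B3LYP-D3(BJ)/def2-SVP in the gas phase, in electronic energy, above the separated molecules.

Which kind of energy comes next? Zero-point energy is the vibrational energy that a molecule keeps even in its lowest vibrational state. With that term in the count, the step has a 19.7 kcal/mol barrier at ωB97M-V/def2-TZVP//B3LYP-D3(BJ)/def2-SVP in the gas phase, in electronic energy with zero-point energy, above the separated molecules. Thermal terms lead on to a 19.2 kcal/mol barrier at ωB97M-V/def2-TZVP//B3LYP-D3(BJ)/def2-SVP in the gas phase, in enthalpy, above the separated molecules. Going from electronic energy to enthalpy at B3LYP-D3(BJ)/def2-SVP in the gas phase moves the barrier, counted from the separated molecules, by 0.6 kcal/mol: the two values count as about the same.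

What does the climb look like in free energy? The step has a 33.2 kcal/mol barrier at ωB97M-V/def2-TZVP//B3LYP-D3(BJ)/def2-SVP in the gas phase, in free energy (harmonic, 1 atm), above the separated molecules. Going from electronic energy to free energy (harmonic, 1 atm) at B3LYP-D3(BJ)/def2-SVP in the gas phase raises the barrier, counted from the separated molecules, by 14.6 kcal/mol. The low modes can be treated another way, and then the step has a 33.6 kcal/mol barrier at ωB97M-V/def2-TZVP//B3LYP-D3(BJ)/def2-SVP in the gas phase, in free energy (low modes after Grimme, 1 atm), above the separated molecules. The standard state comes next. The harmonic treatment gives a 31.3 kcal/mol barrier at ωB97M-V/def2-TZVP//B3LYP-D3(BJ)/def2-SVP in the gas phase, in free energy (harmonic, 1 M), above the separated molecules. The treatment of the low modes gives a 31.7 kcal/mol barrier at ωB97M-V/def2-TZVP//B3LYP-D3(BJ)/def2-SVP in the gas phase, in free energy (low modes after Grimme, 1 M), above the separated molecules.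

From where is the barrier counted? Everything so far starts from the separated molecules. The two partners also form a complex, a minimum at the reactant end of the path, and that minimum is a starting point of its own. The step then has a 22.5 kcal/mol barrier at ωB97M-V/def2-TZVP//B3LYP-D3(BJ)/def2-SVP in the gas phase, in electronic energy, above the complex of the two partners. The counterpart in free energy is a 25.2 kcal/mol barrier at ωB97M-V/def2-TZVP//B3LYP-D3(BJ)/def2-SVP in the gas phase, in free energy (low modes after Grimme, 1 M), above the complex of the two partners. How far apart do the two starting points lie? Counted from the complex of the two partners the barrier in electronic energy at B3LYP-D3(BJ)/def2-SVP in the gas phase is 6.2 kcal/mol higher than counted from the separated molecules. One caution: in a basis of this size each partner borrows the other's basis functions once the two are close, which lowers the complex and the transition state by a few kcal/mol against the separated molecules (basis-set superposition).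

Where does the step lead, once the ring has closed? The step has a reaction energy of -24.7 kcal/mol at B3LYP-D3(BJ)/def2-SVP in the gas phase, in electronic energy, between the minima at the two ends of the path. It shows a reaction energy of -28.8 kcal/mol at ωB97M-V/def2-TZVP//B3LYP-D3(BJ)/def2-SVP in the gas phase, in electronic energy, between the minima at the two ends of the path.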